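Which bonds have to be made and broken in the step `CO[B:1](OC)[CH2:9]/[CH:4]=[CH:3]/c1cccc(F)c1>>CO[B:1](OC)[C@@H:3](c1cccc(F)c1)[CH:4]=[CH2:9]`, and how high is its barrier?

As drawn, from left to right, this step is a 1,3-borotropic shift of an allylboron compound.

The bond to be made is B1-C3, and the bond to be broken is B1-C9. The reactant is a dimethyl boronate: B1 carries two methoxy groups and one carbon, the methylene carbon C9. From C9 the chain runs to C4, and C4 is joined to C3 by a double bond, drawn with C9 and the aryl ring trans. C4 carries one hydrogen. C3 carries one hydrogen and a phenyl ring with a fluorine atom at its meta position. The reacting atoms are therefore boron and the three carbons of this chain, and the boron group passes from one end of the chain, C9, to the other end, C3. The reactant and the product are isomers, and no bond to the methoxy groups, to the fluorine or within the aryl ring changes. Along with the exchange at boron, C9-C4 rises to a double bond and C4-C3 drops to a single bond.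

What is new in the product is the bond B1-C3 and a terminal vinyl group made up of C4 and C9, with C9 a methylene end. The double bond, which in the reactant stands next to the aryl ring, now lies one carbon away from it. C3 now bears boron, the aryl ring, one hydrogen and C4, four different substituents, and it is drawn as a stereocentre, which the reactant lacks.

Gas phase, electronic energies, barriers from the reactant at its lowest located minimum; the geometries come from B3LYP-D3(BJ)/def2-SVP. From B3LYP/def2-SVP to B3LYP-D3(BJ)/def2-SVP this step's barrier goes from 45.4 kcal/mol to 42.8 kcal/mol: by -2.6 kcal/mol. The 47 steps of its class computed alike show -2.5 kcal/mol in the median for that change, eight of ten between -3.0 kcal/mol and -1.5 kcal/mol: this step lies inside that span. A next step of this class computed alike: its barrier at B3LYP/def2-SVP plus the class's median, give or take 1.0 kcal/mol, is what to expect at B3LYP-D3(BJ)/def2-SVP: it held in eight of ten or more of these steps. On this step itself 45.4 kcal/mol with the median added gives 42.9 kcal/mol, 0.1 kcal/mol from the 42.8 kcal/mol at B3LYP-D3(BJ)/def2-SVP: within that allowance.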